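Read from the drawing, `CC(=O)[N-:4]/[N+:6](C)=[N:1]/C1CC1.C[CH:3]=[CH2:7]>>CC(=O)[N:4]1[N:6](C)[N:1](C2CC2)[CH2:7][C@@H:3]1C` calls for two new bonds, N1-C7 and N4-C3. The step drawn here, read from left to right, is a 1,3-dipolar cycloaddition of an azimine to an alkene. The azimine `CC(=O)[N-:4]/[N+:6](C)=[N:1]/C1CC1` is an open chain of three nitrogens. N4, one end of the chain, carries the formal negative charge and an acetyl group. The middle atom N6 carries the formal positive charge and a methyl group, and it is double-bonded to N1, the other end of the chain, which bears a cyclopropyl group. The alkene `C[CH:3]=[CH2:7]` is propene: C3 bears the methyl group and one hydrogen, and C7 is a methylene end with two hydrogens. The product `CC(=O)[N:4]1[N:6](C)[N:1](C2CC2)[CH2:7][C@@H:3]1C` is a saturated five-membered ring of three nitrogens and two carbons, and it has no formal charges. New on the product side are N1-C7, which joins the cyclopropyl-bearing nitrogen to the methylene end, and N4-C3, which joins the acetyl-bearing nitrogen to the methyl-bearing carbon. No pair of atoms comes apart: N1-N6 drops to a single bond, and C7-C3 drops to a single bond. C3 is drawn with a defined configuration, and its four neighbours are now N4, C7, the methyl group and a hydrogen. C7 now has N1, C3 and two hydrogens as neighbours. Only the level of the energy changes: the geometries are those of B3LYP-D3(BJ)/def2-SVP; the energies are electronic, in the gas phase; each reaction energy is taken between the separate, relaxed molecules of the two sides. From M06-2X/def2-TZVP to ωB97M-V/def2-TZVP this step's reaction energy goes from -49.8 kcal/mol to -52.2 kcal/mol; that is a shift of -2.4 kcal/mol. In this class, with 232 steps counted, the median shift is -2.1 kcal/mol, with eight of ten between -2.6 kcal/mol and -1.2 kcal/mol; this step is among those counted and lies inside that span. As to a further step of the class, take 2.1 kcal/mol off the value at M06-2X/def2-TZVP, and the result estimates its reaction energy at ωB97M-V/def2-TZVP; the margin is 0.9 kcal/mol, that span's farthest reach from its median; it is the shift's spread that the margin measures: how near either level comes to the true value is another matter. For this step the rule yields -49.8 kcal/mol less 2.1 kcal/mol, that is -51.9 kcal/mol; the value computed at ωB97M-V/def2-TZVP is -52.2 kcal/mol; 0.3 kcal/mol apart, inside the margin.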